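What could the forecaster see? It could see the structures and the bonds that change. It could see no number from the calculation. I start where it started, with the drawing.

The step is `CC[CH:4]=[N+:6]=[N-:1].c1coc(C[C:7]#[CH:3])n1>>CC[C@@H:4]1[N:6]=[N:1][CH:3]=[C:7]1Cc1ncco1`.

The step drawn here, read from left to right, is a 1,3-dipolar cycloaddition of a diazo compound to an alkyne.

Partner A is `CC[CH:4]=[N+:6]=[N-:1]`, which bears N1, C4 and N6, and partner B is `[CH:3]#[C:7]Cc1ncco1`, which bears C3 and C7.

I read the atoms one at a time. C4 carries the ethyl group and one hydrogen. N6 is the middle nitrogen, with the formal plus charge. N1 is the end nitrogen, with the formal minus charge. C3 is the terminal alkyne carbon and keeps its hydrogen. C7 is the internal alkyne carbon, and a methylene links it to the oxazole ring.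

Two new bonds must form: C4-C7 and N1-C3. That closes a ring of five atoms: C4, N6, N1, C3 and C7. C4-N6 drops to a single bond, and C3-C7 drops from a triple to a double bond. The ethyl group ends up on C4, now a stereocentre, and the side chain stays on C7.

Three questions stand open. How high is the barrier? How long are the two new bonds at the saddle point? Where on the path does that point sit?

The forecaster reasoned that the ethyl group would make C4 the nucleophilic end of the diazo unit. It reasoned that the side chain on C7 would neither conjugate with the triple bond nor pull electrons strongly. The forecaster judged that joining C4 to C7 would be the less favourable orientation. It concluded that the barrier should sit somewhat above that of a simple terminal alkyne.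

The forecaster expected the two distances to differ, with C4-C7 the shorter. It reasoned that the more electrophilic C3 would pull them closer. It pictured both distances well above the final bond lengths. The forecaster concluded that the saddle point would be central.

Now I turn to the calculation and take one thing at a time. What does the path look like? The path has a single stage. Its saddle point carries a single imaginary frequency of 442i cm-1. Of the stretching of the two forming bonds in the imaginary mode, C4-C7 makes up 60%.

I take the new carbon-carbon bond now. The optimised structure has C4-C7 at 2.27 Å at the transition state. The forecast of 2.30 Å for C4-C7 came out 0.03 Å too long, which counts as a hit.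

The new nitrogen-carbon bond is next. The calculation puts N1-C3 at 2.31 Å. The forecast of 2.40 Å for N1-C3 came out 0.09 Å too long, which counts as a hit.

In the finished ring I read C4-C7 at 1.50 Å at the product end of the path and N1-C3 at 1.43 Å.

Bond orders and charges come next. The bond orders are of Wiberg's kind, in the IAO basis and the charges are IAO charges, at B3LYP-D3(BJ)/def2-SVP.

What do the two new bonds carry at the saddle point? I read a C4-C7 bond order of 0.29 at the transition state and an N1-C3 bond order of 0.26. The bonds that the partners bring in stand at a C4-N6 bond order of 1.31, a C7-C3 bond order of 2.57 and an N6-N1 bond order of 2.29.

How far have the new bonds come? C4-C7 has made 29% of its change in bond order, and N1-C3 has made 23% of its change in bond order. On average the two forming bonds stand at 26% of their change in bond order. The pair has a synchronicity of 0.89 at the transition state. As for the place of the saddle point on the path, the blind forecast that the transition state would be central does not hold: the saddle point is early.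

Which way does charge go between the partners? Partner A has given up 0.11 e of charge at the transition state, and partner B has taken up 0.11 e of charge at the transition state. I check the frontier orbitals beside that. The gap from the HOMO of partner A to the LUMO of partner B at B3LYP-D3(BJ)/def2-SVP, 5.4 eV, is smaller than the gap from the HOMO of partner B to the LUMO of partner A at B3LYP-D3(BJ)/def2-SVP, 5.7 eV.

The energies remain. Energies are given in electronic energy at ωB97M-V/def2-TZVP//B3LYP-D3(BJ)/def2-SVP in the gas phase and a barrier is counted from the separated molecules, unless something else is named.

For the whole step I write down a -60.8 kcal/mol reaction energy at ωB97M-V/def2-TZVP//B3LYP-D3(BJ)/def2-SVP in the gas phase, in electronic energy, between the separate, relaxed molecules of the two sides. The last number is the height of the saddle point, and the calculation gives a 12.2 kcal/mol barrier at ωB97M-V/def2-TZVP//B3LYP-D3(BJ)/def2-SVP in the gas phase, in electronic energy, above the separated molecules. The blind forecast of 19.5 kcal/mol for the barrier in electronic energy above the separated molecules at ωB97M-V/def2-TZVP//B3LYP-D3(BJ)/def2-SVP in the gas phase came out 7.3 kcal/mol too high.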